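What happens to this tetrazole, and how high is the barrier?

Start with the groups on the atoms that take part, as the drawing shows them: `C[n:1]1[n:2][n:9][c:3](-c2ccc(C3CCC3)o2)[n:4]1>>C[N-:1][N+:4]#[C:3]c1ccc(C2CCC2)o1.[N:2]#[N:9]`. As drawn, from left to right, this step is a loss of dinitrogen from a 2,5-disubstituted tetrazole to a nitrile imine.

The reactant is a five-membered ring of four nitrogens and one carbon, closed in the order N1, N2, N9, C3, N4. Two of those ring atoms carry a group. N1 carries a methyl group. C3 carries a furan ring, attached through one of the carbons next to the furan oxygen, and the other carbon next to that oxygen carries a cyclobutyl ring. N2, N9 and N4 carry no substituent: each is a bare ring nitrogen. N2 and N9 are neighbours, with N2 bonded to N1 and N9 bonded to C3. N4 is bonded to both C3 and N1.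

Two ring bonds are cut in this step: C3-N9 breaks and N1-N2 breaks. That takes N2 and N9 out of the ring as one unit, and N2-N9 rises to a triple bond in the dinitrogen molecule, which holds no other atom. What remains is an open chain running from the methyl group through N1, N4 and C3 to the furan ring. C3-N4 rises to a triple bond there, N4 bears a formal positive charge, and N1 bears a formal negative charge beside its methyl group. The furan and cyclobutyl rings are drawn alike on both sides of the arrow.

In this class one molecule passes through the saddle point; level, geometries and harmonic frequencies: B3LYP-D3(BJ)/def2-SVP, gas phase; both barriers count from the reactant at its lowest located minimum. Zero-point energy is what a molecule's vibrations keep at absolute zero; a barrier takes in its change from starting point to saddle point. This reaction's barrier: 44.5 kcal/mol in electronic energy, 40.7 kcal/mol with zero-point energy; the correction is -3.8 kcal/mol. Over 197 counted reactions of the class: a median of -3.7 kcal/mol, -3.9 kcal/mol to -3.6 kcal/mol for four in five. What to try on a further reaction of the class: take off 3.7 kcal/mol, allow a margin of 0.2 kcal/mol; at least four cases in five stayed inside that. What the median correction gives here, 40.8 kcal/mol, misses the computed 40.7 kcal/mol by 0.1 kcal/mol: inside the margin.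

How often such an estimate holds was counted on some computed cases of the class; for further cases it may hold less often.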